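`CO[C:3]([O:4][CH2:5][C:2](Oc1ccccc1)=[CH2:7])=[CH2:8]`

The bonds we have to make and break are C8-C7, which forms, and O4-C5, which breaks, in `CO[C:3]([O:4][CH2:5][C:2](Oc1ccccc1)=[CH2:7])=[CH2:8]>>CO[C:3](=[O:4])[CH2:8][CH2:7][C:2](Oc1ccccc1)=[CH2:5]`. Let us read the left side of the arrow slowly. C3 carries the methoxy group, O4 and the methylene end C8; O4 is joined to C5, and C5 to C2, which carries the phenoxy group and the methylene end C7. On the right side, C3-O4 rises to a double bond and C5-C2 rises to a double bond, while C8-C3 drops to a single bond and C2-C7 drops to a single bond.

As drawn, from left to right, this step is a Claisen-type [3,3]-sigmatropic rearrangement of an allyl vinyl or allyl aryl ether, sulfide or amine.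

At the saddle point the reacting atoms form a ring of six atoms, in a boat. How high does that saddle point stand, and how far does the number differ from level to level? And how far does the reaction energy differ?

The saddle point and the minima on both sides were optimised at B3LYP-D3(BJ)/def2-SVP, and every other level here is a single point on those geometries. The setting, unless another is named: electronic energy, B3LYP-D3(BJ)/def2-SVP, the gas phase, with a barrier measured from the reactant at its lowest located minimum. The calculation gives a barrier of 22.1 kcal/mol at B3LYP-D3(BJ)/def2-SVP in the gas phase, in electronic energy, above the reactant at its lowest located minimum. For the whole step we have a reaction energy of -38.3 kcal/mol at B3LYP-D3(BJ)/def2-SVP in the gas phase, in electronic energy, between the reactant and the product, each at its lowest located minimum.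

What does M06-2X/6-31G(d) say of the same structures? Its single point carries a barrier of 30.0 kcal/mol at M06-2X/6-31G(d)//B3LYP-D3(BJ)/def2-SVP in the gas phase, in electronic energy, above the reactant at its lowest located minimum. The step as a whole comes to a reaction energy of -37.4 kcal/mol at M06-2X/6-31G(d)//B3LYP-D3(BJ)/def2-SVP in the gas phase, in electronic energy, between the reactant and the product, each at its lowest located minimum. Going from B3LYP-D3(BJ)/def2-SVP to M06-2X/6-31G(d)//B3LYP-D3(BJ)/def2-SVP, in electronic energy in the gas phase, raises the barrier, counted from the reactant at its lowest located minimum, by 7.9 kcal/mol.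

Same functional, another basis set: what of M06-2X/def2-TZVP? Here the computed saddle point stands at a barrier of 30.9 kcal/mol at M06-2X/def2-TZVP//B3LYP-D3(BJ)/def2-SVP in the gas phase, in electronic energy, above the reactant at its lowest located minimum. Beside it we write a reaction energy of -35.6 kcal/mol at M06-2X/def2-TZVP//B3LYP-D3(BJ)/def2-SVP in the gas phase, in electronic energy, between the reactant and the product, each at its lowest located minimum. Going from B3LYP-D3(BJ)/def2-SVP to M06-2X/def2-TZVP//B3LYP-D3(BJ)/def2-SVP, in electronic energy in the gas phase, raises the barrier, counted from the reactant at its lowest located minimum, by 8.8 kcal/mol.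

A third functional enters with ωB97X-D/def2-SVP, and we ask the same questions of it. Its single point carries a barrier of 29.3 kcal/mol at ωB97X-D/def2-SVP//B3LYP-D3(BJ)/def2-SVP in the gas phase, in electronic energy, above the reactant at its lowest located minimum. The step as a whole comes to a reaction energy of -39.9 kcal/mol at ωB97X-D/def2-SVP//B3LYP-D3(BJ)/def2-SVP in the gas phase, in electronic energy, between the reactant and the product, each at its lowest located minimum. Going from B3LYP-D3(BJ)/def2-SVP to ωB97X-D/def2-SVP//B3LYP-D3(BJ)/def2-SVP, in electronic energy in the gas phase, raises the barrier, counted from the reactant at its lowest located minimum, by 7.2 kcal/mol.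

We stay with this functional and take ωB97X-D/def2-TZVP. The saddle point now stands at a barrier of 28.7 kcal/mol at ωB97X-D/def2-TZVP//B3LYP-D3(BJ)/def2-SVP in the gas phase, in electronic energy, above the reactant at its lowest located minimum. Beside it we write a reaction energy of -39.4 kcal/mol at ωB97X-D/def2-TZVP//B3LYP-D3(BJ)/def2-SVP in the gas phase, in electronic energy, between the reactant and the product, each at its lowest located minimum. Going from B3LYP-D3(BJ)/def2-SVP to ωB97X-D/def2-TZVP//B3LYP-D3(BJ)/def2-SVP, in electronic energy in the gas phase, raises the barrier, counted from the reactant at its lowest located minimum, by 6.6 kcal/mol.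

One basis set remains, in ωB97X-D/6-311+G(d,p). Its single point carries a barrier of 27.2 kcal/mol at ωB97X-D/6-311+G(d,p)//B3LYP-D3(BJ)/def2-SVP in the gas phase, in electronic energy, above the reactant at its lowest located minimum. The step as a whole comes to a reaction energy of -41.1 kcal/mol at ωB97X-D/6-311+G(d,p)//B3LYP-D3(BJ)/def2-SVP in the gas phase, in electronic energy, between the reactant and the product, each at its lowest located minimum. Going from B3LYP-D3(BJ)/def2-SVP to ωB97X-D/6-311+G(d,p)//B3LYP-D3(BJ)/def2-SVP, in electronic energy in the gas phase, raises the barrier, counted from the reactant at its lowest located minimum, by 5.1 kcal/mol.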